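`[H]/N=C/[c:1]1o[n:2][c:7](N)[cH:4]1`

The bonds to be made and broken, all among C1, N2, C7 and C4, stand in the labelled reaction `[H]/N=C/[c:1]1o[n:2][c:7](N)[cH:4]1>>[H]/N=C/[C:1]12O[N:2]1[C:7](N)=[CH:4]2`. The steps of one class all share one pattern of changing bonds between the same elements; in this step a carbon-nitrogen bond forms, an aromatic carbon-carbon bond becomes a double bond, an aromatic carbon-carbon bond becomes a single bond, an aromatic carbon-nitrogen bond becomes a single bond, an aromatic carbon-oxygen bond becomes a single bond and an aromatic nitrogen-oxygen bond becomes a single bond; the members are steps that start from one molecule, taken from two public data sets and computed anew. Of a structure only the changing bonds, and which of them have an atom in common, decide on membership; 10 non-hydrogen atoms is the largest member's size. The reactant is an isoxazole, a five-membered aromatic ring that runs from C1 through the unlabelled ring oxygen to N2, on to C7 and C4, and back to C1. C1 bears an iminomethyl group, whose carbon carries one hydrogen and is doubly bonded to a nitrogen with one hydrogen of its own. C7 bears an amino group, C4 bears one hydrogen, and N2 bears no substituent. C1 and N2 are linked through the ring oxygen on one side of the ring and through C4 and C7 on the other. The new bond C1-N2 forms across the ring. C1-C4 drops to a single bond, C7-N2 drops to a single bond, and C7-C4 rises to a double bond. The product is a fused bicycle with C1-N2 as the shared bond: a three-membered ring closed by the oxygen and a four-membered ring closed by C7 and C4. C1 now bears four bonds to non-hydrogen atoms: to the oxygen, N2, C4 and the iminomethyl carbon. N2 now bears three bonds, to C1, the oxygen and C7. Measured from the minimum at the reactant end of the path, the two barriers share one level, B3LYP-D3(BJ)/def2-SVP, which also gave geometries and harmonic frequencies; the gas counts as ideal, 1 atm, 298.15 K; in this class one molecule passes through the saddle point. A Gibbs free energy of activation adds to the electronic barrier the changes in zero-point energy, thermal enthalpy and, times minus the temperature, entropy. This step's barrier is 93.0 kcal/mol in electronic energy and 89.3 kcal/mol in free energy: a correction of -3.7 kcal/mol. By itself the entropy term is -0.7 kcal/mol: on one molecule's way to the saddle point, translation and nearly all rotation stay as they were. In the 32 steps counted for this class the median correction is -3.5 kcal/mol, four in five from -4.0 kcal/mol to -2.4 kcal/mol; this step's correction lies inside that range. Taking 3.5 kcal/mol off the electronic barrier of each of these steps gave the one in free energy to within 1.1 kcal/mol in at least four cases in five: the margin to keep. What the median correction gives here, 89.5 kcal/mol, misses the computed 89.3 kcal/mol by 0.2 kcal/mol: inside the margin.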